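`[CH2:1]=[N+:8]=[N-:9].C[C:7]([N+](=O)[O-])=[CH2:4]>>C[C:7]1([N+](=O)[O-])[CH2:1][N:8]=[N:9][CH2:4]1`

`[CH2:1]=[N+:8]=[N-:9].CCO[C:7](C)=[CH2:4]>>CCO[C:7]1(C)[CH2:1][N:8]=[N:9][CH2:4]1`

Taken from left to right as drawn, the one reaction is a 1,3-dipolar cycloaddition of a diazo compound to an alkene and so is the other.

A single group separates the two reactions: C7 bears a nitro group in the nitro member and an ethoxy group in the ethoxy member. On the left-hand side of each stand two molecules: a diazo compound, whose methylene carbon C1 is double-bonded to N8 and whose terminal atom is N9, and an alkene with the double bond C7-C4, in which C4 is a methylene end. The right-hand side of each is one molecule, a five-membered ring of C7, C1, N8, N9 and C4. Two bonds are new there, C1-C7 and N9-C4. C1-N8 drops to a single bond, C7-C4 drops to a single bond, and the formal charges on N8 and N9 are gone. The changed group stands on C7 on both sides, directly on an atom whose bonds change: an alkene carbon on the left-hand side, a ring carbon on the right-hand side.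

Right-hand side less left-hand side, taken between the separate, relaxed molecules of the two sides: that is either member's reaction energy; the four reaction energies are computed at B3LYP-D3(BJ)/def2-SVP for the gas phase; the structures of reactants and products were optimised once, at B3LYP-D3(BJ)/def2-SVP, and their harmonic frequencies come from that level too; lower means more negative or less positive, and a lower member is named only where the two differ by more than 1.0 kcal/mol; each free energy is that of ideal gases at 1 atm and 298.15 K; both reactions join two molecules into one; the entropy lost with the free motion of two molecules enters only the free energy, with a plus sign.

The nitro member has a reaction energy of -33.1 kcal/mol in electronic energy, the ethoxy member one of -26.5 kcal/mol: the nitro member is lower in reaction energy by 6.6 kcal/mol.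

Taken in free energy, the reaction energy is -15.2 kcal/mol in the nitro member's case and -8.5 kcal/mol in the ethoxy member's, so that the nitro member lies 6.7 kcal/mol lower.

On paper, the ethoxy member's reaction forwards and the nitro member's backwards add up to an exchange, whose energy is the ethoxy member's reaction energy less the nitro member's.

On going from electronic energy to free energy the reaction energy of the nitro member shifts by +17.9 kcal/mol, the one of the ethoxy member by +18.0 kcal/mol; that takes the difference from +6.6 kcal/mol to +6.7 kcal/mol: a change of 0.1 kcal/mol.

For this class the count runs over 132 pairs, which draw on 150 reactions: signs aside, the median is 17.9 kcal/mol for a reaction energy's shift and 0.4 kcal/mol for a difference's change, and 0.8 kcal/mol bounds the change in eight pairs out of ten; 92 pairs can be ranked in electronic energy, and in free energy the ranking is unchanged in 81, reversed in none and lost, as too close, in 11; this pair is part of that count.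

Given a further pair from this class, estimate the difference in free energy by the one in electronic energy; eight times out of ten the two lie within 0.8 kcal/mol; of the 92 ranked pairs the ranking survives in 81; for a single reaction energy the median shift is 17.9 kcal/mol, two times the difference's 0.4 kcal/mol or more; the counts compare one setting with the other and give no verdict on the harmonic treatment.

For this pair the rule is off by 0.1 kcal/mol, a miss within the 0.8 kcal/mol that covers eight pairs in ten; in electronic energy as in free energy, the lower reaction energy belongs to the nitro member.

How often such an estimate holds was counted on some computed cases of the class; for further cases it may hold less often.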